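A: The forecaster had the structures, the bonds that change, the level and the medium, and it saw no number from the calculation. The reaction as drawn is `C=[C:8]([O:6]C)/[CH:1]=[C:5](\C)O>>C=[C:8]=[CH:1][C@@:5](C)(O)[O:6]C`.

B: What can be read off that drawing?

A: In the reactant, the methoxy oxygen O6 is bonded to C8. C8 also carries a methylene end and is joined to C1, and C1 is double-bonded to C5, which bears a methyl group and the hydroxyl group. In the product, O6 is on C5 and C8 is the central carbon of an allene. C5-O6 forms and C8-O6 breaks, C5-C1 drops to a single bond and C8-C1 rises to a double bond. The reacting atoms C5, C1, C8 and O6 make a ring of four atoms.

B: How did the forecaster price that shift?

A: The forecaster reasoned that a concerted suprafacial shift of this kind would be symmetry-unfavourable and expensive. It thought the oxygen could slide across as a loosely bound alkoxide-like fragment over a delocalized allyl-type cation. The forecaster expected that cation to find support from the hydroxyl group at C5 and the remaining methylene conjugation at C8, but was probably mistaken about the methylene, whose π bond would lie at right angles to the allyl-type π system. The four-centre bridge and the lost conjugation of the diene would still keep the cost up.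

B: And the geometry?

A: The forecaster reasoned that trading a conjugated diene for an allene plus a doubly oxygenated carbon would be close to thermoneutral or mildly endothermic, so the transition state should lean to neither side. Both partial bonds should be stretched well past a normal carbon-oxygen single bond. The breaking one should be slightly the shorter, because C5 would be the better cation site and need not be approached as closely. The forecaster concluded that the transition state would be central.

B: Now the calculation. Which energies are we reading?

A: What follows is electronic energy at ωB97M-V/def2-TZVP on geometries from B3LYP-D3(BJ)/def2-SVP in the gas phase wherever nothing else is named, with each barrier counted from the minimum at the reactant end of the path.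

B: How do the two ends compare?

A: The step carries a reaction energy in electronic energy between the minima at the two ends of the path at ωB97M-V/def2-TZVP//B3LYP-D3(BJ)/def2-SVP in the gas phase that comes to 12.1 kcal/mol.

B: And the climb to the saddle point?

A: The path runs in one stage, and it carries a barrier in electronic energy above the minimum at the reactant end of the path at ωB97M-V/def2-TZVP//B3LYP-D3(BJ)/def2-SVP in the gas phase that comes to 62.4 kcal/mol. The blind forecast of 42.0 kcal/mol for the barrier in electronic energy above the minimum at the reactant end of the path at ωB97M-V/def2-TZVP//B3LYP-D3(BJ)/def2-SVP in the gas phase came out 20.4 kcal/mol too low.

B: Take the forming bond.

A: The saddle point has C5-O6 measuring 1.70 Å at the transition state, with C5-O6 measuring 1.41 Å at the product end of the path. The blind forecast of 2.05 Å for C5-O6 at the transition state came out 0.35 Å too long.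

B: The breaking bond?

A: The optimised structure has C8-O6 measuring 1.70 Å, with C8-O6 measuring 1.38 Å at the reactant end of the path. The blind forecast of 1.98 Å for C8-O6 at the transition state came out 0.28 Å too long. C5-O6 at the transition state, 1.70 Å, and C8-O6, 1.70 Å, are about the same.

B: What moves in the imaginary mode?

A: The saddle point has a single imaginary frequency of 550i cm-1. C5-O6 makes up 22% of the stretching of the two forming and breaking bonds in the imaginary mode, and C8-O6 makes up 78% of the stretching of the two forming and breaking bonds in the imaginary mode.

B: Where does the charge go?

A: The bond orders are of Wiberg's kind, in the IAO basis and the charges are IAO charges, at B3LYP-D3(BJ)/def2-SVP. We have C5 with a charge of 0.24 e at the reactant end of the path, and C5 with a charge of 0.41 e at the transition state. Likewise we have O6 with a charge of -0.36 e at the reactant end of the path, and O6 with a charge of -0.30 e at the transition state. The third atom is C8 with a charge of 0.21 e at the reactant end of the path, and C8 with a charge of 0.20 e at the transition state.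

B: How far have the bonds come?

A: The computed structure has a bond order of 0.59 for C5-O6 and a bond order of 0.58 for C8-O6. Its carbon chain has a bond order of 1.06 for C5-C1 and a bond order of 1.48 for C8-C1. C5-O6 has made 63% of its change in bond order, and C8-O6 has made 42% of its change in bond order.

B: And the pair?

A: The two forming and breaking bonds have made 52% of their change in bond order on average. The blind forecast that the transition state would be central holds: this is a central transition state.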